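I begin with what the forecaster had. It saw the structures, the bonds that change, the level and the medium. It saw no number from the calculation. The reaction as drawn: `c1(C)sc2n[c:2]([Cl:6])c(n2c1C)C1C(C(=O)OC)=C(C)NC(C)=C1C(OC)=O.c1[c:1](ccc(c1)F)[O-:3]>>[c:2]1([O:3][c:1]2ccc(F)cc2)c(C2C(=C(C)NC(C)=C2C(OC)=O)C(OC)=O)n2c(n1)sc(C)c2C.[Cl-:6]`. What happens here is an attack by an anionic nucleophile on a halogen-bearing aromatic carbon.

I read the drawing. C2 sits in a five-membered ring. It is bonded to Cl6, to a ring nitrogen and to the ring carbon that bears the six-membered ring. A second five-membered ring is fused on, and it holds the sulfur and two methyl groups. The six-membered ring carries the two ester groups. On the other partner, C1 bears O3, and O3 carries the negative charge. Two changes are drawn. C2-O3 forms. C2-Cl6 breaks. Chloride leaves.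

Now the forecaster's reasoning. The forecaster reasoned that the fused ring would accept charge poorly. The forecaster thought the ester groups would offer almost no help. The forecaster pictured a single displacement with no stable intermediate. The phenoxide should bind tightly in the gas phase. That binding would have to be given up to reach C2. Chloride should be a good leaving group in the gas phase and should offset part of that cost. The forecaster guessed a value for the barrier from these costs. The forecaster expected a clearly stretched C2-Cl6 bond and a fairly developed C2-O3 bond at the saddle point.

I turn to the calculation. A neural network potential named OrbMol v2 provided both geometries and energies. Barriers count from the complex of the two partners, as gas-phase free energy (low modes after Grimme, 1 atm and 298 K). Bond orders (Wiberg) and charges are from GFN2-xTB.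

Height comes first. The step has a 31.8 kcal/mol barrier. The blind guess of 31.0 kcal/mol for the barrier lay 0.8 kcal/mol too low. For the step as a whole I note a reaction energy that comes to -42.3 kcal/mol from start to end of the path, with the products together as one complex. The start is one located arrangement of the partners, in one conformer, which need not be the lowest.

Which way has charge moved? The 4-fluorophenoxide has given up electron density at the transition state, and the substrate has taken up electron density at the saddle point.

Next, the bonds one by one. I find C2-O3 with a bond order of 0.58 in the transition structure, next to C2-Cl6 with a bond order of 0.78. On the phenoxide side I note C1-O3 with a bond order of 1.15.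

Now the lengths. I take C2-O3, the bond that forms. The optimised structures have C2-O3 at 1.36 Å at the path's product end, beside C2-O3 of length 1.70 Å in the transition structure. The guess of 1.82 Å for C2-O3 was 0.12 Å too long.

I turn to C2-Cl6, the bond that breaks. The optimised structures have C2-Cl6 of length 1.71 Å at the path's reactant end, beside C2-Cl6 of length 1.89 Å at the saddle point. The guess of 2.15 Å for C2-Cl6 proved 0.26 Å too long. The potential aims to copy ωB97M-V with def2-TZVPD. The energy of the saddle point was lowered by three tenths of a kcal/mol, to match DFT on like steps.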